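What happens in this step, `Fc1c(F)c(F)c([N:8]=[N+:5]=[N-:2])c(F)c1F.N#C[C:6]#[C:4]C#N>>N#C[c:6]1[n:8](-c2c(F)c(F)c(F)c(F)c2F)[n:5][n:2][c:4]1C#N`, how high is its barrier, and how far along are the new bonds at the top?

The forecaster reasoned that the two cyano groups would pull electron density out of the triple bond and leave a low-lying empty orbital on C4 and C6. Let us put a name to the step and then read the drawing slowly, the way the forecaster did.

As drawn, from left to right, this step is a 1,3-dipolar cycloaddition of an azide to an alkyne.

Partner A is `[N-:2]=[N+:5]=[N:8]c1c(F)c(F)c(F)c(F)c1F`, which bears N2, N5 and N8, and partner B is `N#C[C:6]#[C:4]C#N`, which bears C4 and C6. Partner A carries a pentafluorophenyl ring on N8, and N2 is its terminal nitrogen. In partner B, C4 and C6 each bear a cyano group. Two bonds form, N8-C6 and N2-C4. The ring of the product has five atoms.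

Now follow the forecaster toward the barrier. The forecaster expected the main interaction to be donation from the filled orbital of the azide into the alkyne. It thought the pentafluorophenyl ring would damp that donation and push the barrier up a little. Even so, the forecaster judged that the alkyne would be poor enough in electrons to keep the barrier in check.

Next came the lengths. The forecaster reasoned that any difference between the new bonds would have to come from the two ends of the azide, since the alkyne was symmetric. It mistook the terminal N2 for the freer donor, though the nucleophilic end of an azide is the substituted nitrogen, here N8. It also expected the density of N8 to be drawn toward the aryl ring, with N2-C4 the shorter bond and N8-C6 trailing it. The forecaster concluded that two long forming bonds and a strongly exothermic ring closure would mean an early transition state.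

Now you can put all of this beside the calculation. Energies are given in electronic energy at ωB97M-V/def2-TZVP//B3LYP-D3(BJ)/def2-SVP in the gas phase and a barrier is counted from the separated molecules, unless something else is named.

With the saddle point and the minima on both sides kept as optimised at B3LYP-D3(BJ)/def2-SVP, the barrier in electronic energy above the separated molecules in the gas phase comes to 12.9 kcal/mol at B3LYP-D3(BJ)/def2-SVP, 14.6 kcal/mol at PBE0-D3(BJ)/def2-TZVP, 17.5 kcal/mol at ωB97X-D/6-311+G(d,p), 19.4 kcal/mol at ωB97X-D/def2-TZVP and 16.5 kcal/mol at ωB97M-V/def2-TZVP. The blind forecast of 14.0 kcal/mol for the barrier in electronic energy above the separated molecules at ωB97M-V/def2-TZVP//B3LYP-D3(BJ)/def2-SVP in the gas phase turned out 2.5 kcal/mol too low. As for the cost of reshaping the partners, the electronic distortion energy of partner A at B3LYP-D3(BJ)/def2-SVP in the gas phase, 17.8 kcal/mol, is larger than that of partner B, 11.8 kcal/mol. Set against that cost stands an electronic interaction energy of -16.6 kcal/mol between the two distorted partners at the transition state at B3LYP-D3(BJ)/def2-SVP in the gas phase. For the whole step, the calculation has a reaction energy of -68.4 kcal/mol at ωB97M-V/def2-TZVP//B3LYP-D3(BJ)/def2-SVP in the gas phase, in electronic energy, between the separate, relaxed molecules of the two sides.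

Let us look at the geometry at the top of the climb. The optimised saddle point has a single imaginary frequency of 398i cm-1. At the aryl-bearing nitrogen, the structure has an N8-C6 distance of 2.11 Å at the transition state. The forecast of 2.30 Å for N8-C6 turned out 0.19 Å too long. The terminal nitrogen of partner A shows an N2-C4 distance of 2.18 Å. The forecast of 2.20 Å for N2-C4 turned out 0.02 Å too long, which counts as a hit. The guess that N2-C4 would be the shorter of the two bonds did not hold.

Now for the bonds themselves, and one convention: the bond orders are of Wiberg's kind, in the IAO basis and the charges are IAO charges, at B3LYP-D3(BJ)/def2-SVP. The saddle point carries a bond order of 0.29 for N8-C6 at the transition state and a bond order of 0.29 for N2-C4. How far have the two new bonds come? N8-C6 stands at 24% of its change in bond order, and N2-C4 stands at 22% of its change in bond order. On average the two forming bonds stand at 23% of their change in bond order. The blind forecast that the transition state would be early holds: the saddle point is early.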